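Let us start with what the forecaster could see: the structures, the bonds that change, the level, the medium and what was asked. What stayed hidden from it? Every number of the calculation, and you should put yourself in the same seat for a moment.

Here is the step as drawn: `[CH:8]#[N+:1][CH2-:7].O=[N+]([O-])c1cccc([C:2]#[CH:9])c1>>O=[N+]([O-])c1cccc([C:2]2=[CH:9][CH2:7][N:1]=[CH:8]2)c1`. The step drawn here, read from left to right, is a 1,3-dipolar cycloaddition of a nitrile ylide to an alkyne. Partner A is `[CH:8]#[N+:1][CH2-:7]`, which bears N1, C7 and C8, and partner B is `[CH:9]#[C:2]c1cccc([N+](=O)[O-])c1`, which bears C2 and C9. Look at the drawing with care. C7 is the methylene end of partner A and carries the negative formal charge. N1 carries the positive one, and C8 is joined to it by a triple bond. In partner B, C9 is the terminal carbon of the alkyne, and C2 holds the benzene ring with the nitro group. Two bonds form, C8-C2 and C7-C9. The product holds a five-membered ring.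

What would you reason from this? The forecaster pictured C7 as the nucleophilic end of the dipole, probably mistakenly, since in a simple nitrile ylide that end is usually the nitrile carbon, here C8. It reasoned that the nitro group should make C9 the better acceptor. Following that picture of the dipole, the forecaster judged C8 to be the less nucleophilic end, and it also judged C2 to be shielded by its aryl group. It concluded that C7-C9 should be the shorter forming bond at the transition state and that C8-C2 should be the longer one. The forecaster argued from the reactive dipole and the activated alkyne to a figure for the barrier above the preorganized complex. The forecaster inferred an early transition state from a strongly exergonic ring closure and long forming bonds.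

Now open the calculation. How long are the forming bonds in the optimised saddle point? Start at C9, where the structure has C7-C9 at 2.37 Å at the transition state; the forecast of 2.20 Å for C7-C9 came out 0.17 Å too short. For the new bond at C2, the optimised structure holds C8-C2 at 2.54 Å. The forecast of 2.80 Å for C8-C2 came out 0.26 Å too long. The path closes the ring with C7-C9 at 1.50 Å at the product end of the path and C8-C2 at 1.48 Å.

How high is the climb to the saddle point? Before any energy, you need the convention: here the level is ωB97M-V/def2-TZVP//B3LYP-D3(BJ)/def2-SVP in the gas phase, energies are told in free energy (harmonic, 1 atm) and a barrier is measured from the complex of the two partners, save where something else is named. The calculation opens with a barrier of 5.5 kcal/mol at B3LYP-D3(BJ)/def2-SVP in the gas phase, in electronic energy, above the separated molecules. Then comes a barrier of 13.8 kcal/mol at ωB97M-V/def2-TZVP//B3LYP-D3(BJ)/def2-SVP in the gas phase, in free energy (harmonic, 1 atm), above the complex of the two partners. The blind forecast of 12.0 kcal/mol for the barrier in free energy (harmonic, 1 atm) above the complex of the two partners at ωB97M-V/def2-TZVP//B3LYP-D3(BJ)/def2-SVP in the gas phase came out 1.8 kcal/mol too low, which counts as a hit.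

Now take the two partners apart at the saddle point. The electronic distortion energy of partner B at B3LYP-D3(BJ)/def2-SVP in the gas phase, 6.6 kcal/mol, is smaller than that of partner A, 9.9 kcal/mol. The calculation also finds an electronic interaction energy of -10.9 kcal/mol between the two distorted partners at the transition state at B3LYP-D3(BJ)/def2-SVP in the gas phase. For the whole step, the computed balance is a -82.3 kcal/mol reaction energy at ωB97M-V/def2-TZVP//B3LYP-D3(BJ)/def2-SVP in the gas phase, in free energy (harmonic, 1 atm), between the minima at the two ends of the path.

Which pair of frontier orbitals lies closer in energy? The gap from the HOMO of partner B to the LUMO of partner A at B3LYP-D3(BJ)/def2-SVP, 6.8 eV, is larger than the gap from the HOMO of partner A to the LUMO of partner B at B3LYP-D3(BJ)/def2-SVP, 3.1 eV.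

Now for charge and bonding, where you need the terms: by bond order is meant the Wiberg bond order in the IAO basis, by charge the IAO charge, at B3LYP-D3(BJ)/def2-SVP. How much charge has crossed at the saddle point? Partner A has given up 0.13 e of charge at the transition state, and partner B has taken up 0.13 e of charge at the transition state.

What of the bonds themselves? The saddle point shows a C7-C9 bond order of 0.24 at the transition state and a C8-C2 bond order of 0.17. Inside the two partners the calculation has a C2-C9 bond order of 2.60 and an N1-C7 bond order of 1.46. Along the path the bonds change in one stage.

How far have the new bonds come at this point? C7-C9 has made 23% of its change in bond order at the transition state, and C8-C2 has made 16% of its change in bond order. The two forming bonds have made 19% of their change in bond order on average. The blind forecast that the transition state would be early holds: this is an early transition state.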